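What can be read off the drawings before any number is asked for? In `C[C:4](=[O:5])[NH:9][C:1](C)(C)C` the tert-butyl carbon C1 is bonded to N9, N9 is bonded to the carbonyl carbon C4, and C4 carries O5 and a methyl group. The product `[H]/[N:9]=[C:4](\C)[O:5][C:1](C)(C)C` has the tert-butyl group on O5. Between the two drawings C1-N9 breaks and C1-O5 forms. The reacting atoms C1, N9, C4 and O5 make a ring of four at the saddle point. The second member, `C[C:1](C)(C)[NH:9][C:4](N)=[O:5]`, has an amino group on C4 where the other has methyl, and gives `[H]/[N:9]=[C:4](\N)[O:5][C:1](C)(C)C`. The varied group sits on C4, an atom that neither gains nor loses a neighbour but is bonded to both N9 and O5.

What would one make of this change from the structures alone? The forecaster pictured the tertiary carbon as positively charged at the saddle point, with the compensating negative charge spread over N9, C4 and O5. The forecaster reasoned that an amino group on C4 would feed lone-pair density toward O5 and make it more ready to bind C1. It reasoned further that the amino product should be better stabilised than the methyl product, and that the saddle point would inherit part of this advantage. The amino member was therefore expected to have the lower barrier, by an amount that should stay limited since the effect would act on a distributed charge.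

To test this one has to know how the energies are counted: barriers are counted from the reactant as the data set optimised it on its own; unless something else is named they are given in electronic energy, in the gas phase, at B3LYP-D3/TZVP. The energies are the RGD1 data set's own, at B3LYP-D3/TZVP; the set assigned each saddle point to its reaction with a trained classifier and reports no path followed from any of them at a DFT level; bond orders and charges are ours, at B3LYP-D3(BJ)/def2-SVP on the data set's geometries. On which member lies below the other: the blind forecast that the amino member would have the lower barrier does not hold: the barrier in electronic energy at B3LYP-D3/TZVP in the gas phase (above the reactant as the data set optimised it on its own) for the amino member, 68.5 kcal/mol, is higher than that for the methyl member, 65.9 kcal/mol. The calculation gives the difference directly: the barrier in electronic energy at B3LYP-D3/TZVP in the gas phase (above the reactant as the data set optimised it on its own) of the amino member lies 2.6 kcal/mol above that of the methyl member. On the size of the gap: the blind forecast of 3.0 kcal/mol for the gap by which the amino member would lie below the other, both barriers taken in electronic energy at B3LYP-D3/TZVP in the gas phase (above the reactant as the data set optimised it on its own), came out 5.6 kcal/mol too large.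

Where does each step come out in energy? The calculation finds that the reaction energy in electronic energy at B3LYP-D3/TZVP in the gas phase (between the molecules of the two sides, each as the data set optimised it on its own) for the methyl member, 16.8 kcal/mol, is lower than that for the amino member, 19.6 kcal/mol. At this level, with each product counted from its own reactant, the forecast that the amino product would be better stabilised does not hold.

Now the two saddle points, and a word on the measures is needed: bond orders are Wiberg bond orders in the IAO basis and charges are IAO charges, at B3LYP-D3(BJ)/def2-SVP on the data set's geometries. The bond to ask about next is C1-N9, set against C1-O5. According to the calculation, at the transition state of the methyl member, C1-O5 is less advanced than C1-N9, and C1-N9 is further along than C1-O5 at the transition state of the amino member. On its place between the two sides, the calculation finds that the transition state is central in both members. On how evenly the bonds change, the two members are about the same in the mean share of their change in bond order that the two forming and breaking bonds have made and the synchronicity, all at the transition state.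

What charge does the migrating carbon carry? The calculation gives a charge of 0.30 e on C1 at the transition state of the methyl member, and for the other member a charge of 0.32 e on C1 at the transition state of the amino member. Then the two atoms on either side of C4. For the oxygen the calculation finds that the charge on O5 at the transition state of the amino member, -0.57 e, is more negative than that at the transition state of the methyl member, -0.54 e. For the nitrogen it finds that the charge on N9 at the transition state of the amino member, -0.63 e, is more negative than that at the transition state of the methyl member, -0.57 e. Which charge on N9 goes with which barrier?

In this pair the lower barrier in electronic energy at B3LYP-D3/TZVP in the gas phase goes with the less negative charge on N9 at the transition state.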